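`[Au+:3]<-1(<-[C:4](C)#[C:2]1c1c(cc(cc1)-c1cc(cc(n1)C(=O)Nc1nn[nH]n1)OC)[NH2:5])<-[C:1]1N(CCN1c1c(cc(cc1C)C)C)c1c(C)cc(C)cc1C>>[Au:3]([C:2]1=[C:4]([NH2+:5]c2c1ccc(c2)-c1nc(cc(OC)c1)C(=O)Nc1nn[nH]n1)C)<-[C:1]1N(c2c(cc(C)cc2C)C)CCN1c1c(C)cc(C)cc1C`

At one end of the drawing stands a tetrazole ring, whose carbon carries the amide nitrogen. The amide carbonyl sits on a pyridine ring that also bears a methoxy group, and that pyridine ring joins a benzene ring. On the benzene ring, the amine nitrogen N5 and the alkyne carbon C2 occupy neighbouring positions, and C2 is triply bonded to C4, which carries a methyl group. Both alkyne carbons hold Au3, and the carbene carbon C1 completes the walk at the metal. An arrow in the drawing marks a ligand atom that lends electrons to the metal, and arrows from neighbouring carbons stand together for one side-on hold. The ligands of Au3 at the start include a dimesityl imidazolidinylidene carbene. The step is the attack of an ortho heteroatom on an aryl alkyne bound to gold. As drawn, C4-N5 forms while Au3-C4 breaks. In the end form, a new ring containing N5 as an ammonium nitrogen is fused to the benzene ring, and Au3 sits on C2 and C1. The source of both geometries and energies is OrbMol v2 (a neural network potential). The whole is a singly charged cation, computed without a counterion.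

The forecaster was given the drawing, the kind of step, the method and a note on the starting form, and no number. The forecaster read the closure as endo, with N5 attacking C4 and the gold sliding onto C2 to leave a vinyl gold on an indole-type ring holding a protonated nitrogen. The saturated carbene seemed a strong donor whose mesityl groups shielded the metal, which made the gold a moderate activator, though the positive charge still polarised the bound triple bond. The methyl on C4 was taken to help that carbon carry positive character at a small steric cost, while N5 looked only a modest nucleophile, its lone pair partly spread into an aryl ring bearing the electron-poor pyridyl group para to C2. The main cost was judged geometric, since the rigid linear alkyne had to bend for N5 to reach C4. The forecaster reasoned that the product gained a strong carbon-nitrogen bond, a gold-carbon bond and an aromatic ring (this last a mistake, since N5 has no lone pair left and the new ring is not aromatic), yet its localised ammonium charge, with no base in the gas phase to take a proton, promised only moderate exothermicity. The saddle point was placed early to central, with the metal slipping toward C2 as Au3-C4 stretched.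

This is one step of the cycle, from a complex treated as formed. The geometry along the path begins with the forming bond. C4-N5 is 2.31 Å at the top of the barrier and 1.52 Å in the final form. On C4-N5 at the saddle point the forecaster gave 2.00 Å, which is 0.31 Å too short. At the top of the barrier Au3-C4 reads 2.76 Å; it is 2.25 Å in the starting form and 3.09 Å in the final form. On Au3-C4 at the saddle the forecaster said 2.60 Å, which is 0.16 Å too short. In the starting form Au3-C2 is 2.24 Å, at the top of the barrier 2.08 Å, in the final form 2.04 Å. The bond between the alkyne carbons and the angles at the metal complete the picture. C2-C4 comes to 1.26 Å at the top of the barrier, against 1.23 Å in the starting form and 1.33 Å in the final form. The angle Au3-C2-C4 is 75° in the starting form, 109° at the top of the barrier and 132° in the final form. At the top of the barrier the angle C1-Au3-C2 is 171°, in the final form 172°. OrbMol v2 aims to copy ωB97M-V/def2-TZVPD; a small network taught at this level on like steps corrected the electronic energies. The energy profile of the step runs through the same three points. The zero is the starting form, with gas-phase electronic energy, unless said otherwise. The step has a barrier that comes to 16.1 kcal/mol in electronic energy. The barrier rests on a single initial conformer. For the barrier in electronic energy the guess stood at 13.0 kcal/mol, 3.1 kcal/mol too low. The second minimum sits 3.4 kcal/mol below the first in electronic energy. For the end minus the start in electronic energy the guess was -9.0 kcal/mol, 5.6 kcal/mol too low. The profile also gives 19.5 kcal/mol in electronic energy for the reverse step. The electronic energies hold no zero-point energy. The same path carries a free energy barrier of 16.5 kcal/mol at 298 K and one atmosphere (Grimme's treatment of low modes). The free energy of the step at 298 K comes to 1.3 kcal/mol. The correction enters the electronic energy only, and the thermal terms are the potential's own.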